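In `CS[C:2](=[S:4])[O:6][CH2:7][C@@H:9](C)F>>CS[C:2]([SH:4])=[O:6].C[C:9](F)=[CH2:7]`, the carbon C9 carries a fluorine atom, a methyl group and the hydrogen H9, and its fourth neighbour is the methylene carbon C7. C7 is joined to the oxygen O6, and O6 links this carbon chain to C2, the carbon of a thiocarbonyl group. Besides O6 and the doubly bonded sulfur S4, C2 carries a methylsulfanyl group. C9 is a stereocentre as drawn, and the reactant bears no formal charge. As drawn, from left to right, this step is a Chugaev elimination. One molecule, `CS[C:2](=[S:4])[O:6][CH2:7][C@@H:9](C)F`, gives two, `CS[C:2](=[O:6])[SH:4]` and `[CH2:7]=[C:9](C)F`. Six bonds change between the two sides of the reaction. H9-S4 forms. H9-C9 breaks, and C7-O6 breaks as well. C9-C7 rises to a double bond, O6-C2 rises to a double bond, and C2-S4 drops to a single bond. Read along the chain of reacting atoms, the hydrogen H9 moves from the carbon C9 to the sulfur S4, while the oxygen O6 parts from C7 and remains on C2 as a carbonyl oxygen. S4 also remains on C2, now as a singly bonded sulfur that carries H9. At the saddle point, the reacting atoms H9, S4, C2, O6, C7 and C9 form a ring of six atoms. One product holds C2 with O6, S4, H9 and the methylsulfanyl group, whose bonds are absent from the list of those that change. The other product holds C7 and C9. The fluorine atom and the methyl group stay on C9 in the alkene. C9 is thus the substituted end of the new double bond, and C7 is its methylene end. In the alkene, C9 is no longer a stereocentre. Energies are electronic, at B3LYP-D3(BJ)/def2-SVP in the gas phase, counted from the minimum at the reactant end of the path; how far a bond has come means the share made of its change in Wiberg bond order between the path's two ends. 43.2 kcal/mol is the barrier, +4.4 kcal/mol the reaction energy. At the saddle point H9-S4 measures 1.79 Å (bond order 0.33), H9-C9 measures 1.25 Å (bond order 0.56) and C7-O6 measures 2.04 Å (bond order 0.34). On the mean the three forming and breaking bonds have come 45% of their way at the saddle point; the 110 steps of its class computed alike show a median of 46%, eight of ten between 41% and 50%: this step lies inside that span. These steps split at their median reaction energy, +5.0 kcal/mol: the less uphill half has its saddle points at a median of 44%, the other half at 47%: in this class the bonds have come less far at the saddle points of the less uphill steps; this step is of the less uphill half. The 154 classes computed alike, cut in three by their median reaction energies: in the most downhill third (-108.0 kcal/mol to -35.0 kcal/mol) the classes' saddle points lie at a median of 26%, in the middle third at 39%, in the third at the uphill end (-10.0 kcal/mol to +38.3 kcal/mol) at 51%; this step's class, at +5.0 kcal/mol, is of the last third; for related steps textbooks know this direction, the more downhill the earlier the saddle point, as the Hammond postulate. On a next step of this step's class allow for 5 points to either side of the class's median: eight of ten or more of its steps lie within that; less far the less uphill that next step is.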